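`C[S@@:8](=O)[O:5][CH2:3][C:6](Oc1ccccc1)=[CH2:4]`

Let's start with the drawing. Sulfur S8 carries a methyl group and a terminal oxygen, and O5 ties it to the methylene carbon C3. Next to C3 stands C6, which bears a phenoxy group and a double bond to the methylene end C4.

Here is the step as drawn: `C[S@@:8](=O)[O:5][CH2:3][C:6](Oc1ccccc1)=[CH2:4]>>C[S@:8](=O)([CH2:4][C:6](Oc1ccccc1)=[CH2:3])=[O:5]`.

As drawn, from left to right, this step is a [2,3] rearrangement of an allyl sulfinate to an allyl sulfone.

What has to change? C4-S8 forms and C3-O5 breaks. C6-C3 rises to a double bond, C4-C6 drops to a single bond, and O5-S8 gains double-bond character. At the transition state the reacting atoms form a ring of five atoms.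

So how high is the barrier? And how many different numbers can you quote for this one saddle point?

Let's fix the convention: barriers are counted from the reactant at its lowest located minimum; unless something else is named they are given in electronic energy, in the gas phase, at ωB97M-V/def2-TZVP//B3LYP-D3(BJ)/def2-SVP.

On that footing, the calculation finds a 40.6 kcal/mol barrier above the reactant at its lowest located minimum, in electronic energy at ωB97M-V/def2-TZVP//B3LYP-D3(BJ)/def2-SVP in the gas phase.

Now walk through the kinds of energy, one at a time. With zero-point energy included, you have a 39.4 kcal/mol barrier above the reactant at its lowest located minimum, in electronic energy with zero-point energy at ωB97M-V/def2-TZVP//B3LYP-D3(BJ)/def2-SVP in the gas phase.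

Turn to enthalpy, and the climb comes out as a 39.0 kcal/mol barrier above the reactant at its lowest located minimum, in enthalpy at ωB97M-V/def2-TZVP//B3LYP-D3(BJ)/def2-SVP in the gas phase.

Move on to free energy, and you get a 40.9 kcal/mol barrier above the reactant at its lowest located minimum, in free energy (harmonic, 1 atm) at ωB97M-V/def2-TZVP//B3LYP-D3(BJ)/def2-SVP in the gas phase.

Change the treatment of the low modes, and the saddle point stands at a 40.1 kcal/mol barrier above the reactant at its lowest located minimum, in free energy (low modes after Grimme, 1 atm) at ωB97M-V/def2-TZVP//B3LYP-D3(BJ)/def2-SVP in the gas phase.

What is left? The standard state says at which reference concentration of each dissolved species, or reference pressure of a gas, a free energy is counted.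

Switch from pressure to concentration, and the harmonic treatment gives a 40.9 kcal/mol barrier above the reactant at its lowest located minimum, in free energy (harmonic, 1 M) at ωB97M-V/def2-TZVP//B3LYP-D3(BJ)/def2-SVP in the gas phase.

The low-mode treatment then gives a 40.1 kcal/mol barrier above the reactant at its lowest located minimum, in free energy (low modes after Grimme, 1 M) at ωB97M-V/def2-TZVP//B3LYP-D3(BJ)/def2-SVP in the gas phase.

From where are you counting, though? Every barrier up to now starts at the reactant's lowest minimum. The minimum at the reactant end of the path is a starting point of its own, and from there you have a 39.7 kcal/mol barrier above the minimum at the reactant end of the path, in electronic energy at ωB97M-V/def2-TZVP//B3LYP-D3(BJ)/def2-SVP in the gas phase.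

And where does the step lead?

The step has a reaction energy between the minima at the two ends of the path, in electronic energy at ωB97M-V/def2-TZVP//B3LYP-D3(BJ)/def2-SVP in the gas phase that comes to -14.1 kcal/mol.

It also has a reaction energy between the minima at the two ends of the path, in electronic energy at B3LYP-D3(BJ)/def2-SVP in the gas phase that comes to -0.3 kcal/mol.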